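The reaction `C[Si](C)(C)O[C:1](=[CH2:7])[CH2:6][Se@:2](C)=[O:4]>>C[Si](C)(C)O[C:1]([CH2:7][O:4][Se:2]C)=[CH2:6]` starts from an allyl framework with a heteroatom at one end of the reacting array. C1 carries the trimethylsilyloxy group and stands between two methylene carbons. C7 is joined to C1 by the drawn double bond, while C6 links C1 to Se2. Se2 bears a methyl group and the oxygen O4. As drawn, C7-O4 forms and C6-Se2 breaks. C1-C6 rises to a double bond, C7-C1 drops to a single bond, and Se2-O4 drops to a single bond. The reacting atoms Se2, O4, C7, C1 and C6 form a ring of five atoms at the transition state.

As drawn, from left to right, this step is a [2,3]-sigmatropic rearrangement of an allylic sulfoxide or selenoxide (the Mislow-Evans type).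

The forecaster reasoned that the selenium-oxygen bond was long and polar. It thought the carbon-selenium bond was weak. Little energy should then be needed to stretch either bond. The forecaster thought the siloxy group on C1 might ease attack of the oxygen on C7 a bit, which is probably mistaken, as that group is a π donor and makes C7 less electrophilic. The forecaster concluded that the step would be easy. For the overall energy change, the forecaster reasoned that a strong carbon-oxygen bond would replace the weak carbon-selenium bond and the dipolar selenium-oxygen bond. That exchange should make the step clearly downhill.

How high is the barrier? One saddle point carries several barriers, each correct for its own kind of energy and its own zero. What follows is electronic energy at ωB97M-V/def2-TZVP on geometries from B3LYP-D3(BJ)/def2-SVP in the gas phase wherever nothing else is named, with each barrier counted from the reactant at its lowest located minimum. On that footing the calculation gives a 23.0 kcal/mol barrier in electronic energy above the reactant at its lowest located minimum at ωB97M-V/def2-TZVP//B3LYP-D3(BJ)/def2-SVP in the gas phase. The blind forecast of 14.0 kcal/mol for the barrier in electronic energy above the reactant at its lowest located minimum at ωB97M-V/def2-TZVP//B3LYP-D3(BJ)/def2-SVP in the gas phase lies 9.0 kcal/mol under the calculated value.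

The next kind of energy brings in zero-point energy, and the step then has a 22.6 kcal/mol barrier in electronic energy with zero-point energy above the reactant at its lowest located minimum at ωB97M-V/def2-TZVP//B3LYP-D3(BJ)/def2-SVP in the gas phase. Enthalpy comes next, with a 22.2 kcal/mol barrier in enthalpy above the reactant at its lowest located minimum at ωB97M-V/def2-TZVP//B3LYP-D3(BJ)/def2-SVP in the gas phase. Harmonic free energy yields a 23.2 kcal/mol barrier in free energy (harmonic, 1 atm) above the reactant at its lowest located minimum at ωB97M-V/def2-TZVP//B3LYP-D3(BJ)/def2-SVP in the gas phase. The treatment of low modes after Grimme gives each vibration an entropy between that of a harmonic oscillator and that of a free rotor, closer to the rotor the softer the vibration, while zero-point energy and enthalpy stay harmonic. With that treatment the calculation has a 23.0 kcal/mol barrier in free energy (low modes after Grimme, 1 atm) above the reactant at its lowest located minimum at ωB97M-V/def2-TZVP//B3LYP-D3(BJ)/def2-SVP in the gas phase. Placing both treatments on the other standard state yields a 23.2 kcal/mol barrier in free energy (harmonic, 1 M) above the reactant at its lowest located minimum at ωB97M-V/def2-TZVP//B3LYP-D3(BJ)/def2-SVP in the gas phase and a 23.0 kcal/mol barrier in free energy (low modes after Grimme, 1 M) above the reactant at its lowest located minimum at ωB97M-V/def2-TZVP//B3LYP-D3(BJ)/def2-SVP in the gas phase.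

The count may also begin elsewhere. The minimum at the reactant end of the path is a starting point of its own, and from it the calculation has a 20.5 kcal/mol barrier in electronic energy above the minimum at the reactant end of the path at ωB97M-V/def2-TZVP//B3LYP-D3(BJ)/def2-SVP in the gas phase.

The step leads to `C=C(CO[Se]C)O[Si](C)(C)C`. The path has a reaction energy in electronic energy between the minima at the two ends of the path at ωB97M-V/def2-TZVP//B3LYP-D3(BJ)/def2-SVP in the gas phase that comes to -15.2 kcal/mol. It also has a reaction energy in electronic energy between the minima at the two ends of the path at B3LYP-D3(BJ)/def2-SVP in the gas phase that comes to -18.4 kcal/mol. The two sides show a reaction energy in electronic energy between the separate, relaxed molecules of the two sides at ωB97M-V/def2-TZVP//B3LYP-D3(BJ)/def2-SVP in the gas phase that comes to -12.6 kcal/mol. The blind forecast of -18.0 kcal/mol for the reaction energy in electronic energy between the separate, relaxed molecules of the two sides at ωB97M-V/def2-TZVP//B3LYP-D3(BJ)/def2-SVP in the gas phase lies 5.4 kcal/mol under the calculated value.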